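As drawn in `CC[C:8](C)=[N+:4]=[N-:9].C[Se][CH:5]=[CH2:2]>>CC[C@:8]1(C)[N:4]=[N:9][C@H:5]([Se]C)[CH2:2]1`, the diazo carbon C8 carries an ethyl group and a methyl group and bears no hydrogen. Next to it stands N4, with the formal positive charge, and beyond N4 stands the terminal N9, with the formal negative charge. In the alkene partner, C5 carries the methylselanyl group and one hydrogen, while C2 is a methylene end with two hydrogens. The selenium atom is thus bonded directly to one carbon of the double bond, and a methyl group completes its substitution.

The product as drawn contains a five-membered ring that runs from C8 to N4, N9, C5 and C2 and back to C8. Its connectivity fixes the orientation of the partners: the carbon bearing the two alkyl groups is joined to the methylene end, and the terminal nitrogen is joined to the carbon bearing selenium. C8 now holds four single bonds, to the ethyl group, the methyl group, N4 and C2. C5 holds the selenium atom, a hydrogen, N9 and C2, and both C8 and C5 are stereocentres in the product. N4-N9 is drawn as a double bond on both sides of the arrow, and the formal charges of the diazo group are absent from the product. The bonds to the ethyl, methyl and methylselanyl groups stand outside the set of changing bonds. At the saddle point the reacting atoms form a ring of five atoms.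

How high is the barrier to this ring closure? Each number in a solvent rests on single points at the gas-phase geometries, in electronic energy at B3LYP-D3(BJ)/def2-SVP, and is set against the gas phase; the barrier is counted from the complex of the two partners; up to 0.5 kcal/mol counts as about the same. For this step the calculation finds a barrier of 13.0 kcal/mol in the gas phase. Acetonitrile lowers the barrier by 0.4 kcal/mol in the conductor-like model and lowers it by 0.4 kcal/mol in SMD: both count as about the same as in the gas phase. Toluene lowers the barrier by 0.1 kcal/mol in the conductor-like model and lowers it by 0.1 kcal/mol in SMD: both count as about the same as in the gas phase. Between the two solvents in the conductor-like model the barrier differs by 0.3 kcal/mol, which counts as about the same. By charge is meant the IAO charge. The labelled atoms are C8, N4 and N9 of the diazo group and C5 and C2 of the alkene: C8-C2 and N9-C5 form, C8-N4 drops to a single bond, and C2-C5 drops to a single bond. At the transition state the labelled atoms bear 0.14 e less charge, signs aside, than at the reactant end of the path. Of every 100 steps computed alike whose labelled atoms bear over 0.10 e less charge, signs aside, at the transition state, acetonitrile in the conductor-like model lowers the barrier in 31, leaves it about the same in 36 and raises it in 33: this step is one of the 36 with about the same barrier; in SMD acetonitrile leaves this step's barrier about the same.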